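`C/[N:10]=[NH+:2]/[CH2-:13].[H][H]>>C[NH:10][NH:2][CH3:13]` and `C[CH:12]=[CH2:5].O[N:1]=[N+:6]=[N-:8]>>C[CH:12]1[N:8]=[N:6][N:1](O)[CH2:5]1`: the first reaction and the second reaction, as drawn, and nothing about either taken on trust. Which of the two has the higher barrier, the addition of dihydrogen to a charged carbon-nitrogen-nitrogen chain or the ring closure of a hydroxy-bearing azide on propene, and does the answer stay the same from electronic energy to free energy?

Start with the first reaction and read its molecules. One is `C/[N:10]=[NH+:2]/[CH2-:13]`, a chain of three reacting atoms, C13, N2 and N10. C13 is a methylene end with a formal negative charge. N2, in the middle, carries one hydrogen and a formal positive charge, and it is drawn with a double bond to N10. N10 bears a methyl group. The other molecule is `[H][H]`, dihydrogen: two atoms, Ha and Hb, and one bond. The product is `C[NH:10][NH:2][CH3:13]`, and the route to it can be read bond by bond. Ha-Hb breaks. C13-Hb forms at the carbon end and N10-Ha forms at the nitrogen end. N2-N10 drops to a single bond. At the close C13 has three hydrogens and is a methyl group, N10 has a hydrogen it lacked, and both formal charges are gone. The product is an open chain: two nitrogens joined by a single bond, each with one hydrogen and one methyl group. It contains no ring, yet C13, N2, N10, Ha and Hb form a ring of five atoms at the transition state.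

Now the second reaction. `O[N:1]=[N+:6]=[N-:8]` is an azide, three nitrogens in a row. N1 bears a hydroxy group, N6 in the middle has the formal positive charge, and N8 at the end has the formal negative charge. Its partner `C[CH:12]=[CH2:5]` is propene: C12 carries the methyl group and one hydrogen, C5 is the methylene end, and a double bond joins them. The product is `C[CH:12]1[N:8]=[N:6][N:1](O)[CH2:5]1`. C12-N8 forms and C5-N1 forms. C12-C5 drops to a single bond, and N1-N6 drops to a single bond. No bond is cut outright here. The product is a ring of five atoms, two carbons and three nitrogens, with the methyl group on one carbon and the hydroxy group on the nitrogen next to the other carbon. The formal charges are gone here too. C12, C5, N1, N6 and N8 form a ring of five atoms at the transition state.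

Side by side, the drawings share several features. Each has a three-atom chain with a positive nitrogen in the middle and a negative atom at one end; each chain takes up a two-atom partner at its two ends; in each, two new bonds appear and the charges vanish. They part in several features too. The chain of the first reaction ends in carbon and bears a methyl group; the chain of the second reaction is nitrogen throughout and bears a hydroxy group. The partner is dihydrogen in the first reaction and an alkene in the second reaction. The partner's atoms stay bonded to each other in the ring of the second reaction, and they end on separate atoms of an open chain in the first reaction. On what goes in, what comes out and what moves, in the first reaction a hydrogen is among the atoms whose bonds form or break, in the second reaction none is; both start from two molecules and end as one.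

The level is ωB97M-V/def2-TZVP on geometries from B3LYP-D3(BJ)/def2-SVP in the gas phase throughout; each barrier is counted from the separated molecules. A frequency calculation at B3LYP-D3(BJ)/def2-SVP gives the zero-point and thermal terms; the temperature is 298.15 K. The barrier of the first reaction, kind by kind, in kcal/mol: 16.7 (electronic energy), 20.5 (with zero-point energy), 18.3 (enthalpy), 28.5 (free energy, harmonic, 1 atm), 26.1 (free energy, low modes after Grimme, 1 M). The barrier of the second reaction, kind by kind, in kcal/mol: 15.4 (electronic energy), 17.1 (with zero-point energy), 16.1 (enthalpy), 29.2 (free energy, harmonic, 1 atm), 27.5 (free energy, low modes after Grimme, 1 M). From 1 atm to 1 M both free-energy barriers fall by 1.9 kcal/mol at 298.15 K (RT ln 24.46): in each reaction two molecules become one saddle point. Apart from the standard state, the last step moves the first reaction's barrier by -0.5 and the second's by +0.2 kcal/mol: the low modes' treatment after Grimme.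

With dihydrogen split in one case and a ring closed on propene in the other, zero-point energy shifts the second reaction's barrier by +1.7 and the first reaction's by +3.8 kcal/mol; 2.1 kcal/mol lies between the two steps, and the lower one is the second reaction's. Counting the bonds to hydrogen off the drawings gives seven on the starting side of each reaction, and above 2,500 cm-1 the first reaction has seven modes in the two separate molecules and six at the saddle point, the second seven and seven; in both the first count equals the number of bonds to hydrogen atoms. Ha-Hb is the bond to hydrogen that breaks, and C13-Hb and N10-Ha are the two that form. For the dihydrogen addition and the ring closure alike, of the two zero-point steps the modes above 2,500 cm-1 give -6.2 in the first reaction and +0.1 kcal/mol in the second, 6.3 kcal/mol apart, the lower in the first reaction; all other modes together give +10.0 in the first and +1.6 kcal/mol in the second. As for the dihydrogen addition next to the ring closure, against the run of pairs of this kind, of which 72 in 100 show it, the reaction with a hydrogen among the atoms whose bonds form or break does not have the lower zero-point step. Placed among reactions of its own sort, the first reaction's zero-point step, +3.8 kcal/mol, lies above the last tenth of the 124 reactions from two molecules with a hydrogen among the atoms whose bonds form or break, whose changing bonds close a ring of five: median -0.4, first and last tenth -1.8 and +2.8 kcal/mol. The azide and propene get the same check: the second reaction's zero-point step, +1.7 kcal/mol, lies between the first and the last tenth of the 528 reactions from two molecules with no hydrogen among the atoms whose bonds form or break: median +1.4, first and last tenth +0.3 and +2.2 kcal/mol. Back to dihydrogen and the azide: the first reaction's barrier is the higher by 1.3 kcal/mol in electronic energy and the lower by 1.4 kcal/mol in free energy (low modes after Grimme, 1 M): the two have changed places.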